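I start with the ring of atoms in which the bonds change, and I read it off `C[N:3]=[N+:7]=[N-:5].CN(C)[C:9]#[C:4]C>>CN(C)[c:9]1[n:5][n:7][n:3](C)[c:4]1C`. At the saddle point the reacting atoms form a ring of five atoms: N3, N7, N5, C9 and C4.

Now the partners. In the chain on the left, N3 carries a methyl group, N7 stands in the middle with the formal plus charge, and N5 is the end atom with the formal minus charge. In the other partner, C9 carries the dimethylamino group and C4 carries a methyl group. C4 and C9 are joined by a triple bond as drawn. Two bonds must form. N3-C4 is a new bond. N5-C9 closes the ring. The product has a five-membered ring with three nitrogens in a row and two carbons. The methyl group stays on N3, and the dimethylamino group stays on C9.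

The step drawn here, read from left to right, is a 1,3-dipolar cycloaddition of an azide to an alkyne.

The drawing ends there. The saddle point and the minima on both sides were optimised at B3LYP-D3(BJ)/def2-SVP, and every other level here is a single point on those structures. I have three questions. How high is the barrier at that level? What does the reaction energy come to? How far do these numbers differ from level to level?

The setting, unless another is named: electronic energy, B3LYP-D3(BJ)/def2-SVP, the gas phase, with a barrier measured from the complex of the two partners. I begin with the level of the structures. The step carries a 24.5 kcal/mol barrier above the complex of the two partners, in electronic energy at B3LYP-D3(BJ)/def2-SVP in the gas phase. For the whole path I note a reaction energy that comes to -69.3 kcal/mol between the minima at the two ends of the path, in electronic energy at B3LYP-D3(BJ)/def2-SVP in the gas phase. I write those two numbers down and move on.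

I change one thing at a time where I can. I take the dispersion term away and keep the basis set. That level gives a 25.8 kcal/mol barrier above the complex of the two partners, in electronic energy at B3LYP/def2-SVP//B3LYP-D3(BJ)/def2-SVP in the gas phase. Beside it stands a reaction energy that comes to -67.6 kcal/mol between the minima at the two ends of the path, in electronic energy at B3LYP/def2-SVP//B3LYP-D3(BJ)/def2-SVP in the gas phase. At B3LYP-D3(BJ)/def2-SVP, in electronic energy, the D3(BJ) dispersion term lowers the barrier, counted from the complex of the two partners, by 1.3 kcal/mol.

Now the basis set changes too, and the dispersion term stays away. The calculation arrives at a 24.2 kcal/mol barrier above the complex of the two partners, in electronic energy at B3LYP/6-31G(d)//B3LYP-D3(BJ)/def2-SVP in the gas phase. Next to it I put a reaction energy that comes to -69.0 kcal/mol between the minima at the two ends of the path, in electronic energy at B3LYP/6-31G(d)//B3LYP-D3(BJ)/def2-SVP in the gas phase. In electronic energy in the gas phase, the change from B3LYP-D3(BJ)/def2-SVP to B3LYP/6-31G(d)//B3LYP-D3(BJ)/def2-SVP moves the barrier, counted from the complex of the two partners, by 0.3 kcal/mol: the two values count as about the same.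

Last I bring the dispersion term back and change the basis set once more. Here the step has a 26.3 kcal/mol barrier above the complex of the two partners, in electronic energy at B3LYP-D3(BJ)/def2-TZVP//B3LYP-D3(BJ)/def2-SVP in the gas phase. Alongside comes a reaction energy that comes to -63.4 kcal/mol between the minima at the two ends of the path, in electronic energy at B3LYP-D3(BJ)/def2-TZVP//B3LYP-D3(BJ)/def2-SVP in the gas phase. In electronic energy in the gas phase, the change from B3LYP-D3(BJ)/def2-SVP to B3LYP-D3(BJ)/def2-TZVP//B3LYP-D3(BJ)/def2-SVP raises the barrier, counted from the complex of the two partners, by 1.8 kcal/mol.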